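The forecaster saw only the two drawn molecules, the list of bonds that change, the method and the medium. It saw no geometry, no energy and no bond order from the calculation. The reaction as drawn is `N#C[C:9]#[N+:8][O-:1].COC(=O)[C:5](F)=[CH2:4]>>COC(=O)[C@:5]1(F)[O:1][N:8]=[C:9](C#N)[CH2:4]1`, and partner A is `N#C[C:9]#[N+:8][O-:1]`, which bears O1, N8 and C9, and partner B is `[CH2:4]=[C:5](F)C(=O)OC`, which bears C4 and C5. In partner A the oxygen O1 carries a formal negative charge, N8 a formal positive charge, and C9 bears a cyano group. In partner B the carbon C5 carries a fluorine atom and a methyl ester group, while C4 is a plain methylene end. Two bonds form, C9-C4 and O1-C5, and the product contains a ring of five atoms made of O1, N8, C9, C4 and C5.

From these structures the forecaster reasoned that both molecules are electron-poor, the one through its cyano group and the other through its ester group and fluorine atom. It reasoned that neither pairing of frontier orbitals would then be strongly favoured. The barrier was therefore expected to lie in the usual range of additions of this kind, with a penalty added for the mismatch and for the substitution at C5. On the geometry, the forecaster mistook the open C4 for the nucleophilic end of the alkene, though the ester group makes it the electrophilic end, and thought of C9 as the electrophilic carbon of its partner. On the forecaster's premise, the carbon-carbon contact should be the tighter of the two at the saddle point. The oxygen end was thought to be the less reactive terminus, and its approach to the substituted C5 was expected to be reluctant, so that the carbon-oxygen distance would stay greater. The forecaster argued that both distances would remain long against the finished bonds. It also reasoned that the turning of two pi bonds into two sigma bonds should release much energy. On both grounds the transition state was expected to be early.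

The optimised saddle point, in which the reacting atoms form a ring of five atoms and the ester carbonyl group is s-cis to the reacting double bond beside it, has a single imaginary frequency of 413i cm-1. Its carbon-carbon contact appears as C9-C4 measuring 2.18 Å at the transition state, against C9-C4 measuring 1.50 Å at the product end of the path. The blind forecast of 2.15 Å for C9-C4 at the transition state is 0.03 Å shorter than the calculated value and counts as a hit. The second contact is found as O1-C5 measuring 2.47 Å, which compares with O1-C5 measuring 1.43 Å at the product end of the path. For this distance, the blind forecast of 2.45 Å for O1-C5 at the transition state is 0.02 Å shorter than the calculated value and counts as a hit.

How far has the bonding come at this point? A convention is needed here: by bond order is meant the Wiberg bond order in the IAO basis, by charge the IAO charge, at B3LYP-D3(BJ)/def2-SVP. In these terms C9-C4 stands at 30% of its change in bond order at the transition state, and O1-C5 stands at 16% of its change in bond order. Over the pair, the two forming bonds have made 23% of their change in bond order on average. As to the place of the saddle point on the path, the blind forecast that the transition state would be early holds: the transition state is early.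

The energies come next, and they too need a convention: unless something else is named, an energy here is an electronic energy at ωB97M-V/def2-TZVP on geometries from B3LYP-D3(BJ)/def2-SVP in the gas phase, and a barrier is counted from the separated molecules. Between the two sides the calculation gives a reaction energy of -55.6 kcal/mol in electronic energy between the separate, relaxed molecules of the two sides at ωB97M-V/def2-TZVP//B3LYP-D3(BJ)/def2-SVP in the gas phase. At the level of the geometries the climb can be split into parts: the 17.9 kcal/mol of electronic energy to distort partner A, the 3.5 kcal/mol of electronic energy to distort partner B and the electronic interaction energy of -13.2 kcal/mol between them add up to the barrier of 8.2 kcal/mol in electronic energy above the separated molecules at B3LYP-D3(BJ)/def2-SVP in the gas phase. The single-point energy on the same geometry yields a barrier of 11.9 kcal/mol in electronic energy above the separated molecules at ωB97M-V/def2-TZVP//B3LYP-D3(BJ)/def2-SVP in the gas phase. On the height of the climb, the blind forecast of 13.0 kcal/mol for the barrier in electronic energy above the separated molecules at ωB97M-V/def2-TZVP//B3LYP-D3(BJ)/def2-SVP in the gas phase lies 1.1 kcal/mol over the calculated value and counts as a hit.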